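The question is how high the barrier of the step `C[CH2:1][C@H:2](C=O)[N+:9](C)(C)[O-:8]>>C/[CH:1]=[CH:2]\C=O.C[N:9](C)[OH:8]` is and what its transition state looks like.

The forecaster could see the structures, the bonds that change, the level, the medium and what was asked; it could see no number of the calculation. The structures themselves are plain to read. In the reactant, O8 carries the negative formal charge and N9 the positive one. N9 is bonded to C2, and C2 also bears the aldehyde group. C1 is the neighbour of C2 and carries H1 and the methyl group. Across the step H1-O8 forms, H1-C1 and C2-N9 break, and C1-C2 rises to a double bond.

From this the forecaster reasoned that O8 would reach back and take H1 from C1 in one cyclic event with no intermediate. It expected the developing double bond to be conjugated with the carbonyl, and it reasoned that this would bring the barrier down relative to a plain alkyl counterpart. Against that it mistakenly thought the methyl group on C1 would be forced toward the departing nitrogen fragment, whereas a syn elimination to the drawn Z alkene forces it toward the aldehyde group. It concluded that the barrier should lie somewhat below that of an unactivated elimination of this kind. The forecaster expected a fairly synchronous transition state. It pictured H1 in transit between C1 and O8 with H1-O8 still stretched. C2-N9 should be moderately stretched at that point. The forecaster concluded that a partial proton transfer and a moderately stretched C2-N9 would make the transition state central.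

Now the calculation, beginning with the energies. What follows is electronic energy with zero-point energy at ωB97M-V/def2-TZVP on geometries from B3LYP-D3(BJ)/def2-SVP in the gas phase wherever nothing else is named, with each barrier counted from the minimum at the reactant end of the path. The step passes through one saddle point, with a single imaginary frequency of 756i cm-1. How high is that saddle point? The calculation finds a barrier in electronic energy with zero-point energy above the minimum at the reactant end of the path at ωB97M-V/def2-TZVP//B3LYP-D3(BJ)/def2-SVP in the gas phase that comes to 20.1 kcal/mol. The blind forecast of 26.0 kcal/mol for the barrier in electronic energy with zero-point energy above the minimum at the reactant end of the path at ωB97M-V/def2-TZVP//B3LYP-D3(BJ)/def2-SVP in the gas phase came out 5.9 kcal/mol too high. For the step as a whole, the energy balance is a reaction energy of -7.8 kcal/mol in electronic energy with zero-point energy between the minima at the two ends of the path at ωB97M-V/def2-TZVP//B3LYP-D3(BJ)/def2-SVP in the gas phase.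

What moves in the imaginary mode? Of the stretching of the three forming and breaking bonds in the imaginary mode, H1-O8 makes up 58%, and of the stretching of the three forming and breaking bonds in the imaginary mode, H1-C1 makes up 42%. Of the stretching of the three forming and breaking bonds in the imaginary mode, C2-N9 makes up 0%.

Where do the atoms stand at the saddle point? The forming bond comes out as H1-O8 measuring 0.97 Å at the product end of the path, set beside H1-O8 measuring 1.33 Å at the transition state. The forecast of 1.25 Å for H1-O8 came out 0.08 Å too short, which counts as a hit. One breaking bond runs from H1-C1 measuring 1.10 Å at the reactant end of the path to H1-C1 measuring 1.28 Å at the transition state. The other breaking bond runs from C2-N9 measuring 1.54 Å at the reactant end of the path to C2-N9 measuring 2.26 Å at the transition state. The forecast of 2.05 Å for C2-N9 came out 0.21 Å too short.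

The electrons come next, and the terms need fixing for that. By bond order is meant the Wiberg bond order in the IAO basis, by charge the IAO charge, at B3LYP-D3(BJ)/def2-SVP. Around the reacting atoms, O8 goes from a charge of -0.71 e on O8 at the reactant end of the path to a charge of -0.43 e on O8 at the transition state. The nitrogen goes from a charge of 0.28 e on N9 at the reactant end of the path to a charge of 0.13 e on N9 at the transition state. The migrating hydrogen goes from a charge of 0.17 e on H1 at the reactant end of the path to a charge of 0.23 e on H1 at the transition state.

How far has each bond come? The optimised structure carries a bond order of 0.36 for H1-O8, a bond order of 0.52 for H1-C1 and a bond order of 0.28 for C2-N9. The bond between the two alkene carbons stands at a bond order of 1.31 for C1-C2. H1-O8 stands at 42% of its change in bond order, and H1-C1 stands at 44% of its change in bond order. C2-N9 stands at 68% of its change in bond order. H1-C1 and H1-O8 are about equally far along at the transition state, and C2-N9 is further along than H1-O8 at the transition state. Along the path H1-C1 and H1-O8 change together, and along the path the bonds change in one stage. The three forming and breaking bonds have made 51% of their change in bond order on average at the transition state, with a synchronicity of 0.84 at the transition state. The blind forecast that the transition state would be central holds: the transition state is central.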